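A: Two bonds are at stake in `[H]/N=[CH:2]/[N:9](O)/[C:5](N)=[N:6]/C>>[H]/N=[CH:2]/[N:6](C)/[C:5](N)=[N:9]/O`: N6-C2 forms and C2-N9 breaks.

B: And the bonds around C5?

A: C5-N9 rises to a double bond, and N6-C5 drops to a single bond. C2, with the nitrogen double-bonded to it, passes from N9, the nitrogen with the hydroxy group, to N6, the nitrogen with the methyl group. C5 keeps its amino group.

B: Is there a ring anywhere?

A: At the saddle point the reacting atoms form a ring of four atoms: C2, N9, C5 and N6. That saddle point and the minima on both sides were optimised at B3LYP-D3(BJ)/def2-SVP, and each further level is a single point on those geometries.

B: Then two things are open. How high is the barrier at the level of the geometries, and how far does the number differ from level to level?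

A: The convention comes first: the level is B3LYP-D3(BJ)/def2-SVP in the gas phase and the energies are given in electronic energy, unless something else is named; a barrier is counted from the minimum at the reactant end of the path. The calculation gives a barrier of 34.7 kcal/mol in electronic energy above the minimum at the reactant end of the path at B3LYP-D3(BJ)/def2-SVP in the gas phase.

B: And the energy of the step as a whole?

A: The step comes with a reaction energy of -17.6 kcal/mol in electronic energy between the minima at the two ends of the path at B3LYP-D3(BJ)/def2-SVP in the gas phase.

B: Which level comes next on those geometries?

A: Next comes a barrier of 34.6 kcal/mol in electronic energy above the minimum at the reactant end of the path at B3LYP/def2-SVP//B3LYP-D3(BJ)/def2-SVP in the gas phase. For the whole step there stands a reaction energy of -17.2 kcal/mol in electronic energy between the minima at the two ends of the path at B3LYP/def2-SVP//B3LYP-D3(BJ)/def2-SVP in the gas phase.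

B: How large is the shift in the barrier?

A: Set against B3LYP-D3(BJ)/def2-SVP, B3LYP/def2-SVP//B3LYP-D3(BJ)/def2-SVP moves the barrier, counted from the minimum at the reactant end of the path, by 0.1 kcal/mol, which counts as about the same, both in electronic energy in the gas phase.

B: And the next level on those geometries? What stands there for the barrier and for the step?

A: On the same geometries there stands a barrier of 35.8 kcal/mol in electronic energy above the minimum at the reactant end of the path at M06-2X/def2-TZVP//B3LYP-D3(BJ)/def2-SVP in the gas phase. The step carries a reaction energy of -17.9 kcal/mol in electronic energy between the minima at the two ends of the path at M06-2X/def2-TZVP//B3LYP-D3(BJ)/def2-SVP in the gas phase.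

B: And the shift?

A: Set against B3LYP-D3(BJ)/def2-SVP, M06-2X/def2-TZVP//B3LYP-D3(BJ)/def2-SVP raises the barrier, counted from the minimum at the reactant end of the path, by 1.1 kcal/mol, both in electronic energy in the gas phase.

B: One level remains. Which numbers come from it?

A: On those geometries it yields a barrier of 34.2 kcal/mol in electronic energy above the minimum at the reactant end of the path at ωB97M-V/def2-TZVP//B3LYP-D3(BJ)/def2-SVP in the gas phase. The step carries a reaction energy of -17.8 kcal/mol in electronic energy between the minima at the two ends of the path at ωB97M-V/def2-TZVP//B3LYP-D3(BJ)/def2-SVP in the gas phase.

B: And its shift in the barrier?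

A: Set against B3LYP-D3(BJ)/def2-SVP, ωB97M-V/def2-TZVP//B3LYP-D3(BJ)/def2-SVP moves the barrier, counted from the minimum at the reactant end of the path, by 0.5 kcal/mol, which counts as about the same, both in electronic energy in the gas phase.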